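`COC(=O)[C:1](C)=[N+:9]=[N-:4].COC(=O)OC[C:2]#[CH:8]`

In this case the reacting carbon of the diazo compound, C1, carries a methyl group and a methyl ester group. Its partner is a terminal alkyne: C8 bears one hydrogen, and C2 bears a methylene group linked through oxygen to a methyl carbonate. The reaction as drawn is `COC(=O)[C:1](C)=[N+:9]=[N-:4].COC(=O)OC[C:2]#[CH:8]>>COC(=O)OC[C:2]1=[CH:8][N:4]=[N:9][C@@:1]1(C)C(=O)OC`. As drawn, from left to right, this step is a 1,3-dipolar cycloaddition of a diazo compound to an alkyne. Two bonds form, C1-C2 and N4-C8, and they close a five-membered ring. C1-N9 drops to a single bond, C2-C8 drops from a triple to a double bond, and C1 keeps its methyl and ester groups in the product.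

From the structures one would expect opposing effects on the barrier. The ester on C1 should help the interaction with an unactivated alkyne, but it should also make the dipole less nucleophilic. The methyl group on C1 should raise the barrier slightly. The forecaster expected the s-trans ester to lie marginally higher than the alternative. The forecaster reasoned that two pi bonds would become two sigma bonds in a ring with no extra stabilization, so the step should be strongly exothermic but not extremely so.

The level is ωB97M-V/def2-TZVP//B3LYP-D3(BJ)/def2-SVP in the gas phase, the energies are given in electronic energy and a barrier is counted from the separated molecules, unless something else is named. On this footing the calculation arrives at a barrier that comes to 14.6 kcal/mol in electronic energy above the separated molecules at ωB97M-V/def2-TZVP//B3LYP-D3(BJ)/def2-SVP in the gas phase. The blind forecast of 18.0 kcal/mol for the barrier in electronic energy above the separated molecules at ωB97M-V/def2-TZVP//B3LYP-D3(BJ)/def2-SVP in the gas phase lies 3.4 kcal/mol over the calculated value.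

The same saddle point can be quoted in other kinds of energy. The zero-point term brings a barrier that comes to 15.8 kcal/mol in electronic energy with zero-point energy above the separated molecules at ωB97M-V/def2-TZVP//B3LYP-D3(BJ)/def2-SVP in the gas phase. Enthalpy gives a barrier that comes to 15.2 kcal/mol in enthalpy above the separated molecules at ωB97M-V/def2-TZVP//B3LYP-D3(BJ)/def2-SVP in the gas phase. The step to free energy yields a barrier that comes to 30.2 kcal/mol in free energy (harmonic, 1 atm) above the separated molecules at ωB97M-V/def2-TZVP//B3LYP-D3(BJ)/def2-SVP in the gas phase. The treatment of the low modes then gives a barrier that comes to 30.5 kcal/mol in free energy (low modes after Grimme, 1 atm) above the separated molecules at ωB97M-V/def2-TZVP//B3LYP-D3(BJ)/def2-SVP in the gas phase.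

A standard state names the concentration or pressure at which each species of a free energy is taken to stand, and for dissolved species that reference is a molar concentration. The molar reference gives a barrier that comes to 28.3 kcal/mol in free energy (harmonic, 1 M) above the separated molecules at ωB97M-V/def2-TZVP//B3LYP-D3(BJ)/def2-SVP in the gas phase. With the low modes treated as well, the molar figure is a barrier that comes to 28.6 kcal/mol in free energy (low modes after Grimme, 1 M) above the separated molecules at ωB97M-V/def2-TZVP//B3LYP-D3(BJ)/def2-SVP in the gas phase.

There remains the question of where the count begins. Counted from the complex of the two partners the barrier in electronic energy at B3LYP-D3(BJ)/def2-SVP in the gas phase is 10.0 kcal/mol higher than counted from the separated molecules. The depth of the complex is no sharp number here: in a double-zeta basis close partners borrow each other's basis functions, and that lowers both the complex and the transition state by a few kcal/mol against the separated molecules. The complex is a starting point of its own. From it the calculation has a barrier that comes to 21.4 kcal/mol in electronic energy above the complex of the two partners at ωB97M-V/def2-TZVP//B3LYP-D3(BJ)/def2-SVP in the gas phase. The same complex also serves as zero for a barrier that comes to 25.1 kcal/mol in free energy (harmonic, 1 M) above the complex of the two partners at ωB97M-V/def2-TZVP//B3LYP-D3(BJ)/def2-SVP in the gas phase.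

Beyond the saddle point lies the ring product. The path shows a reaction energy that comes to -45.6 kcal/mol in electronic energy between the minima at the two ends of the path at ωB97M-V/def2-TZVP//B3LYP-D3(BJ)/def2-SVP in the gas phase. It also shows a reaction energy that comes to -40.7 kcal/mol in electronic energy between the minima at the two ends of the path at B3LYP-D3(BJ)/def2-SVP in the gas phase. The two sides show a reaction energy that comes to -53.6 kcal/mol in electronic energy between the separate, relaxed molecules of the two sides at ωB97M-V/def2-TZVP//B3LYP-D3(BJ)/def2-SVP in the gas phase. The blind forecast of -38.0 kcal/mol for the reaction energy in electronic energy between the separate, relaxed molecules of the two sides at ωB97M-V/def2-TZVP//B3LYP-D3(BJ)/def2-SVP in the gas phase lies 15.6 kcal/mol over the calculated value.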